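The question: for the step `C[C:1]#[N+:5][S-:6].COC[C:3](c1ncco1)=[O:8]>>COC[C@@:3]1(c2ncco2)[C:1](C)=[N:5][S:6][O:8]1`, how far apart do the barriers from two kinds of calculation lie, and what is to be allowed for on a next step of its class?

The bonds to be made are C1-C3 and S6-O8; C3-O8 drops to a single bond and C1-N5 drops to a double bond. The step drawn here, read from left to right, is a 1,3-dipolar cycloaddition of a nitrile sulfide to a carbonyl group. This way round is one of two ways in which these two partners could add; calculation alone does not settle which way such partners take in an experiment.

In the nitrile sulfide `C[C:1]#[N+:5][S-:6]`, C1 carries a methyl group and a triple bond to N5, which bears the positive charge, and N5 is joined to S6, which bears the negative charge. In the ketone `COC[C:3](=[O:8])c1ncco1`, the carbonyl carbon C3 is double-bonded to O8 and carries a methoxymethyl group and an oxazole ring, attached through the ring carbon between its nitrogen and oxygen. The product `COC[C@:3]1(c2ncco2)[O:8][S:6][N:5]=[C:1]1C` holds a new five-membered ring of C1, N5, S6, O8 and C3 and has no formal charges. C3 is now a stereocentre bearing O8 and C1 beside its two substituents, and S6 links N5 to O8.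

The geometries come from B3LYP-D3(BJ)/def2-SVP; the barriers, electronic energies in the gas phase, count from the separated molecules. The barrier of this step: 11.4 kcal/mol at B3LYP-D3(BJ)/def2-SVP; 16.2 kcal/mol at ωB97M-V/def2-TZVP; the move, +4.8 kcal/mol. Computed alike, 52 steps of its class show a median move of +3.0 kcal/mol; eight of ten of those steps lie between +2.0 kcal/mol and +4.0 kcal/mol: this step lies over the upper end of that span. The barrier at ωB97M-V/def2-TZVP of a next step computed alike is estimated by its barrier at B3LYP-D3(BJ)/def2-SVP with the class's median added, give or take 1.0 kcal/mol: eight of ten or more of the counted steps lay inside. By themselves this step's two barriers differ by 4.8 kcal/mol; once the median is added the distance is 1.8 kcal/mol (the sum: 14.4 kcal/mol): outside the allowance. This step does not belong to the 52 steps counted.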